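Which bonds are made and broken in this step, `C[Si](C)(C)O[C:7]1=[C:6](C)[CH2:8][O:9][C:4](=O)[CH2:2]1>>C[Si](C)(C)O[C:7]([C:6](C)=[CH2:8])=[CH2:2].O=[C:4]=[O:9]`, and what barrier does it have?

The step drawn here, read from left to right, is a retro-hetero-Diels-Alder loss of carbon dioxide from a 3,6-dihydro-2-pyranone to a diene.

Start with the bonds. Two single bonds of the ring have to break: C2-C4, a carbon-carbon bond, and C8-O9, a carbon-oxygen bond. No bond forms between atoms that were apart in the reactant. Every other change is a change of order between atoms that are already joined: C2-C7 rises to a double bond, C6-C8 rises to a double bond, O9-C4 rises to a double bond, and C7-C6 drops to a single bond.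

Now put those bonds on the reactant. It is one six-membered ring, and reading around it gives C7, C6, C8, O9, C4, C2, then back to C7. C7 and C6 share the one carbon-carbon double bond of the ring. C7 bears the oxygen of a trimethylsilyl ether, and C6 bears a methyl group. C8 is a methylene group linking C6 to the ring oxygen O9. O9 is bonded to the carbonyl carbon C4, whose own carbonyl oxygen carries no label and stays doubly bonded to C4 throughout. C2 is a second methylene group, linking C4 to C7. C2 and C8 each hold two hydrogens on both sides of the arrow, and no hydrogen moves.

What is new on the right is an open-chain diene with methylene ends at C2 and C8, the silyl ether oxygen still on C7 and the methyl group still on C6, and a free molecule of carbon dioxide built from C4, O9 and the carbonyl oxygen.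

The geometries come from B3LYP-D3(BJ)/def2-SVP; the barriers, electronic energies in the gas phase, count from the reactant at its lowest located minimum. The barrier of this step: 36.7 kcal/mol at M06-2X/def2-TZVP; 34.5 kcal/mol at ωB97M-V/def2-TZVP; the move, -2.2 kcal/mol. The class's own record, 476 steps computed alike: a median move of -1.4 kcal/mol, eight of ten from -1.8 kcal/mol to -0.9 kcal/mol: this step lies under the lower end of that span. The barrier at M06-2X/def2-TZVP with the class's median added came within 0.5 kcal/mol of the barrier at ωB97M-V/def2-TZVP in eight of ten or more of these steps: allow for as much on a next step of the class. For this step the sum is 35.3 kcal/mol and the barrier at ωB97M-V/def2-TZVP 34.5 kcal/mol: 0.8 kcal/mol apart, outside the allowance.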